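Only structures lay before the forecaster: the two reacting molecules, the product, the bonds that change, the level and the medium, and no number of the calculation. The reaction as drawn is `c1ccc([N+:2](=[CH2:8])[O-:3])cc1.CC(=O)[C:5](C)=[CH2:4]>>CC(=O)[C@@:5]1(C)[CH2:8][N:2](c2ccccc2)[O:3][CH2:4]1`. As drawn, from left to right, this step is a 1,3-dipolar cycloaddition of a nitrone to an alkene. Partner A is `[CH2:8]=[N+:2]([O-:3])c1ccccc1`, which bears N2, O3 and C8, and partner B is `[CH2:4]=[C:5](C)C(C)=O`, which bears C4 and C5.

In the drawing, N2 carries the phenyl ring, O3 and C8. C5 carries the methyl and acetyl groups and is double-bonded to the methylene carbon C4. Two bonds form, C8-C5 and O3-C4, and the product holds a five-membered ring of C5, C8, N2, O3 and C4, with C5 now bonded to four carbons. C8-N2 drops to a single bond, and C5-C4 drops to a single bond.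

The forecaster reasoned that the methyl and acetyl groups on C5 would impede the approach of C8. It expected C8-C5 to stay long at the transition state, and it expected O3 to close at a shorter distance onto the exposed methylene carbon C4. The forecaster judged that both distances would stand apart from their final values. The forecaster assumed a moderately bent dipole, and it concluded that the transition state would be central. For the barrier, the forecaster thought that building a quaternary centre would cost free energy. It expected a further cost from the loss of the acetyl conjugation with the alkene, and it expected another from bringing the two fragments into a tight arrangement. Each of these costs should add to the barrier.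

In the calculation, the path has a single stage, and its saddle point carries a single imaginary frequency of 354i cm-1. At that saddle point the optimised structure has C8-C5 measuring 2.29 Å at the transition state. The forecast of 2.30 Å for C8-C5 turned out 0.01 Å too long, which counts as a hit. The other forming bond appears with O3-C4 measuring 1.98 Å. The forecast of 2.15 Å for O3-C4 turned out 0.17 Å too long. The closed ring has C8-C5 measuring 1.55 Å at the product end of the path and O3-C4 measuring 1.45 Å. The motion along the imaginary mode is shared between the two contacts: C8-C5 makes up 56% of the stretching of the two forming bonds in the imaginary mode, and O3-C4 makes up 44% of the stretching of the two forming bonds in the imaginary mode.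

For a second measure of these bonds, the charges are IAO charges and the bond orders are of Wiberg's kind, in the IAO basis, at B3LYP-D3(BJ)/def2-SVP. The saddle point has a bond order of 0.30 for C8-C5 at the transition state and a bond order of 0.43 for O3-C4. Within the partners, the same structure shows a bond order of 1.39 for C8-N2, a bond order of 1.41 for C5-C4 and a bond order of 1.18 for N2-O3. Set against the whole path, C8-C5 has made 30% of its change in bond order, and O3-C4 has made 43% of its change in bond order. On average the two forming bonds stand at 37% of their change in bond order. As to where the saddle point stands on the path, the blind forecast that the transition state would be central does not hold: the transition state is early.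

Charge shifts between the partners as well: partner A has given up 0.05 e of charge at the transition state, and partner B has taken up 0.05 e of charge at the transition state. Atom by atom, the reactant end shows -0.27 e on C8 at the reactant end of the path and the saddle point -0.18 e on C8 at the transition state. At the oxygen of partner A the same two points give -0.48 e on O3 at the reactant end of the path and -0.40 e on O3 at the transition state. On partner B, the methylene end has -0.21 e on C4 at the reactant end of the path and -0.16 e on C4 at the transition state, and its neighbour has -0.06 e on C5 at the reactant end of the path and -0.09 e on C5 at the transition state.

The frontier orbitals of partner A lie with the HOMO of partner A at -6.2 eV at B3LYP-D3(BJ)/def2-SVP and the LUMO of partner A at -1.6 eV at B3LYP-D3(BJ)/def2-SVP. Partner B has the HOMO of partner B at -6.8 eV at B3LYP-D3(BJ)/def2-SVP and the LUMO of partner B at -1.5 eV at B3LYP-D3(BJ)/def2-SVP. Across the two partners, the gap from the HOMO of partner B to the LUMO of partner A at B3LYP-D3(BJ)/def2-SVP, 5.3 eV, is larger than the gap from the HOMO of partner A to the LUMO of partner B at B3LYP-D3(BJ)/def2-SVP, 4.6 eV.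

Energies come next, and unless something else is named, an energy here is a free energy (harmonic, 1 atm) at ωB97M-V/def2-TZVP on geometries from B3LYP-D3(BJ)/def2-SVP in the gas phase and a barrier is counted from the complex of the two partners. Deforming the partners to their shapes at the saddle point has its price: the electronic distortion energy of partner A at B3LYP-D3(BJ)/def2-SVP in the gas phase, 9.6 kcal/mol, and that of partner B, 10.2 kcal/mol, are about the same. Against this stands an electronic interaction energy of -18.2 kcal/mol between the two distorted partners at the transition state at B3LYP-D3(BJ)/def2-SVP in the gas phase. The step as a whole comes with a -25.0 kcal/mol reaction energy between the minima at the two ends of the path, in free energy (harmonic, 1 atm) at ωB97M-V/def2-TZVP//B3LYP-D3(BJ)/def2-SVP in the gas phase. For the climb to the saddle point, the calculation gives a barrier that comes to 14.6 kcal/mol above the complex of the two partners, in free energy (harmonic, 1 atm) at ωB97M-V/def2-TZVP//B3LYP-D3(BJ)/def2-SVP in the gas phase. The blind forecast of 27.0 kcal/mol for the barrier in free energy (harmonic, 1 atm) above the complex of the two partners at ωB97M-V/def2-TZVP//B3LYP-D3(BJ)/def2-SVP in the gas phase turned out 12.4 kcal/mol too high.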